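What has to be known before any number is trusted? Start with the drawing: `CSc1ccc([N:2]=[N+:4]=[N-:1])cc1.N#C[C:6](C#N)=[CH2:3]>>CSc1ccc([N:2]2[N:4]=[N:1][CH2:3][C:6]2(C#N)C#N)cc1`. N2 carries a benzene ring, and that ring holds a methylthio group at the position opposite N2. N4 stands in the middle of the azide chain and bears the formal positive charge. N1 is the end of the chain and bears the formal negative charge. In the alkene, C6 carries two cyano groups, and C3 is a methylene end. Two bonds form, N2-C6 and N1-C3, and they close a ring of five atoms. N2-N4 drops to a single bond, and C6-C3 drops to a single bond. As drawn, from left to right, this step is a 1,3-dipolar cycloaddition of an azide to an alkene.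

The drawing leaves the height of the climb open. How high is the saddle point? Counted from where? Does "the barrier" name one number at all?

What follows is electronic energy at ωB97M-V/def2-TZVP on geometries from B3LYP-D3(BJ)/def2-SVP in the gas phase wherever nothing else is named, with each barrier counted from the separated molecules. On that count the saddle point comes out with a barrier of 16.8 kcal/mol in electronic energy above the separated molecules at ωB97M-V/def2-TZVP//B3LYP-D3(BJ)/def2-SVP in the gas phase.

Are separated molecules the only place to start? The reactant end of the path is a minimum, the complex of the two partners, and a careful reader asks what the count looks like from there. Taken from that point, the same saddle point has a barrier of 21.8 kcal/mol in electronic energy above the complex of the two partners at ωB97M-V/def2-TZVP//B3LYP-D3(BJ)/def2-SVP in the gas phase. How far apart do the two zeros lie at the level that built the geometries? Counted from the complex of the two partners the barrier in electronic energy at B3LYP-D3(BJ)/def2-SVP in the gas phase is 7.2 kcal/mol higher than counted from the separated molecules. Keep basis-set superposition in mind: with a double-zeta basis, partners that sit close use each other's basis functions, so the complex and the saddle point both come out a few kcal/mol too low relative to the separated molecules.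

What happens if the structures stay put and only the energy evaluation changes? Keeping the structures of the saddle point and of the minima on both sides as B3LYP-D3(BJ)/def2-SVP gave them, the barrier in electronic energy above the separated molecules in the gas phase is 9.0 kcal/mol at B3LYP-D3(BJ)/def2-SVP, 16.0 kcal/mol at B3LYP/6-31G(d), 14.4 kcal/mol at ωB97X-D/def2-SVP and 16.8 kcal/mol at ωB97M-V/def2-TZVP. How large is each shift against the level that built the geometries? Set against B3LYP-D3(BJ)/def2-SVP, B3LYP/6-31G(d)//B3LYP-D3(BJ)/def2-SVP raises the barrier, counted from the separated molecules, by 7.0 kcal/mol, both in electronic energy in the gas phase. In the same comparison, set against B3LYP-D3(BJ)/def2-SVP, ωB97X-D/def2-SVP//B3LYP-D3(BJ)/def2-SVP raises the barrier, counted from the separated molecules, by 5.4 kcal/mol, both in electronic energy in the gas phase.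

Does a continuum around the molecules move the barrier? Going from the gas phase to a conductor-like polarizable continuum model of acetonitrile at B3LYP-D3(BJ)/def2-SVP, in electronic energy, moves the barrier, counted from the separated molecules, by 0.7 kcal/mol, which counts as about the same, and going from the gas phase to the SMD (solvation model based on density) continuum model of acetonitrile at B3LYP-D3(BJ)/def2-SVP, in electronic energy, moves the barrier, counted from the separated molecules, by 0.4 kcal/mol, which counts as about the same. Then the other solvent: going from the gas phase to a conductor-like polarizable continuum model of toluene at B3LYP-D3(BJ)/def2-SVP, in electronic energy, moves the barrier, counted from the separated molecules, by 0.3 kcal/mol, which counts as about the same, and going from the gas phase to the SMD (solvation model based on density) continuum model of toluene at B3LYP-D3(BJ)/def2-SVP, in electronic energy, moves the barrier, counted from the separated molecules, by 0.4 kcal/mol, which counts as about the same.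

Where does the step lead? The path ends with a -15.5 kcal/mol reaction energy in electronic energy between the minima at the two ends of the path at ωB97M-V/def2-TZVP//B3LYP-D3(BJ)/def2-SVP in the gas phase. The same path shows a -9.3 kcal/mol reaction energy in electronic energy between the minima at the two ends of the path at B3LYP-D3(BJ)/def2-SVP in the gas phase.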